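Start with what the drawing settles: `C[N:5]([Cl:8])[B-:3]1([c:6]2cccc(F)c2)OCCO1`. B3 carries the formal negative charge and is bonded to two ring oxygens, to C6 and to N5. The ring with the two oxygens has five members. N5 carries a methyl group and Cl8 besides its bond to B3. C6 is the ring carbon of the 3-fluorophenyl group, and the fluorine stands meta to it.

What has to change? The step as drawn is `C[N:5]([Cl:8])[B-:3]1([c:6]2cccc(F)c2)OCCO1>>C[N:5]([B:3]1OCCO1)[c:6]1cccc(F)c1.[Cl-:8]`. C6-N5 forms, C6-B3 breaks and N5-Cl8 breaks, and Cl8 leaves as chloride. The partner to hold against it is `C[N:5]([Cl:8])[B-:3]1([c:6]2ccccc2)OCCO1`, with a phenyl group on B3. The one difference is that fluorine. It stands on the group that moves, on an atom that neither gains nor loses a bond.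

What might a meta fluorine do from there? The forecaster pictured the bonding pair of C6-B3 swinging onto N5 as Cl8 departs. It reasoned that positive character would build at C6 and its ring at the transition state. A meta fluorine was thought to reach C6 only through an inductive pull. The forecaster argued that this pull would make C6 a slightly poorer nucleophile. The forecaster expected the phenyl member to have the lower barrier, and it guessed a figure for the gap.

Energies are given in electronic energy at ωB97M-V/def2-TZVP//B3LYP-D3(BJ)/ma-def2-SVP (with p functions on hydrogen) in a conductor-like polarizable continuum model of tetrahydrofuran and a barrier is counted from the minimum at the reactant end of the path, unless something else is named; the geometries were optimised in that medium too. On direction, the blind forecast that the phenyl member would have the lower barrier holds: the barrier in electronic energy above the minimum at the reactant end of the path at ωB97M-V/def2-TZVP//B3LYP-D3(BJ)/ma-def2-SVP (with p functions on hydrogen) in a conductor-like polarizable continuum model of tetrahydrofuran for the 3-fluorophenyl member, 22.0 kcal/mol, is higher than that for the phenyl member, 20.7 kcal/mol. The blind forecast of 1.5 kcal/mol for the gap by which the phenyl member would lie below the other, both barriers taken in electronic energy above the minimum at the reactant end of the path at ωB97M-V/def2-TZVP//B3LYP-D3(BJ)/ma-def2-SVP (with p functions on hydrogen) in a conductor-like polarizable continuum model of tetrahydrofuran, came out 0.2 kcal/mol too large, which counts as a hit. What is the difference itself, read from one member to the other? The barrier in electronic energy above the minimum at the reactant end of the path at ωB97M-V/def2-TZVP//B3LYP-D3(BJ)/ma-def2-SVP (with p functions on hydrogen) in a conductor-like polarizable continuum model of tetrahydrofuran of the phenyl member lies 1.3 kcal/mol below that of the 3-fluorophenyl member.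

One number says nothing yet about the saddle point of either member. The bond orders are of Wiberg's kind, in the IAO basis, at B3LYP-D3(BJ)/ma-def2-SVP (with p functions on hydrogen). The fluorine stands on the ring of C6. The bond to ask about is C6-N5, the new one; then C6-B3, which holds that ring to boron; then N5-Cl8, which holds no ring atom. Do the lengths or the shares of change in these bonds differ between the members? The two members are about the same in the C6-N5 distance, the C6-B3 distance, the N5-Cl8 distance, the share of its change in bond order that C6-N5 has made, the share of its change in bond order that C6-B3 has made and the share of its change in bond order that N5-Cl8 has made, all at the transition state.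

Each member can be asked how its own bonds stand against one another. What does the 3-fluorophenyl member show? N5-Cl8 is further along than C6-N5 at the transition state of the 3-fluorophenyl member, and at the transition state of the 3-fluorophenyl member, C6-B3 is less advanced than N5-Cl8. And the phenyl member? N5-Cl8 is further along than C6-N5 at the transition state of the phenyl member, and at the transition state of the phenyl member, N5-Cl8 is further along than C6-B3.

Where on the path does the saddle point stand? The transition state is early in both members. And where does the step end, once chloride has gone? The reaction energy in electronic energy between the minima at the two ends of the path at ωB97M-V/def2-TZVP//B3LYP-D3(BJ)/ma-def2-SVP (with p functions on hydrogen) in a conductor-like polarizable continuum model of tetrahydrofuran for the 3-fluorophenyl member, -65.2 kcal/mol, and that for the phenyl member, -66.0 kcal/mol, are about the same.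

One check remains: how much of each barrier hangs on the method? The 3-fluorophenyl member has an 11.8 kcal/mol barrier in electronic energy above the minimum at the reactant end of the path at B3LYP-D3(BJ)/ma-def2-SVP (with p functions on hydrogen) in a conductor-like polarizable continuum model of tetrahydrofuran for the 3-fluorophenyl member. The phenyl member has a 10.6 kcal/mol barrier in electronic energy above the minimum at the reactant end of the path at B3LYP-D3(BJ)/ma-def2-SVP (with p functions on hydrogen) in a conductor-like polarizable continuum model of tetrahydrofuran for the phenyl member.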